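The case under discussion is the step `F[C:4](=[CH2:6])[CH:3]=[O:5].C/[CH:8]=[CH:1]/Sc1ccccc1>>C[C@H:8]1[CH2:6][C:4](F)=[CH:3][O:5][C@@H:1]1Sc1ccccc1`. In `F[C:4](=[CH2:6])[CH:3]=[O:5]` a fluorine sits on C4, and C4 stands between the methylene end C6 and the carbonyl carbon C3, which carries O5. In `C/[CH:8]=[CH:1]/Sc1ccccc1` a phenylthio group sits on C1 and a methyl group on C8. The product `C[C@H:8]1[CH2:6][C:4](F)=[CH:3][O:5][C@@H:1]1Sc1ccccc1` contains a six-membered ring with one oxygen in it. Two bonds form, C6-C8 and O5-C1. As drawn, C3-O5, C6-C4 and C8-C1 each drop to a single bond, and C4-C3 rises to a double bond.

As drawn, from left to right, this step is a hetero-Diels-Alder reaction of a heterodiene with an alkene. The donor group on the alkene sits under the heterodiene's two inner atoms, and the group on the alkene's other carbon points away from them.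

From the structures alone, the forecaster reasoned that the sulfur lone pair would push electron density onto C8. It reasoned that C8 should be the nucleophilic end of the alkene and C6 the electrophilic end of the heterodiene. The forecaster expected the fluorine on C4 to sharpen this polarization. The forecaster expected C6-C8 to run ahead of O5-C1, and it pictured positive character on C1 stabilized by the adjacent sulfur. It expected a single stage with no intermediate minimum, since the oxygen should close onto the sulfur-bearing carbon once the first bond is largely made. The forecaster reasoned that the first bond would dominate the transition state while the second stayed long, which should place that state early. The forecaster also guessed a figure for the barrier above the complex of the two partners.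

In what follows, unless something else is named, an energy here is an electronic energy at B3LYP-D3(BJ)/def2-SVP in the gas phase and a barrier is counted from the complex of the two partners. By bond order is meant the Wiberg bond order in the IAO basis, by charge the IAO charge.

Attention belongs on C6-C8 and O5-C1. Once 1% of the stretch of the path in which the bonds change lies behind, the electronic energy at B3LYP-D3(BJ)/def2-SVP in the gas phase has come to 6.9 kcal/mol above the complex of the two partners; C6-C8 measures 2.53 Å (bond order 0.08), O5-C1 measures 2.90 Å (0.02).

Where does the transition state lie? The transition state is reached at 34% of the stretch of the path in which the bonds change. The blind forecast that the transition state would be early holds: early or late is judged here by the bond orders: on average the two forming bonds have come 37% of their way at the transition state (early under 40%, late over 60%), which makes it early; the place on the way, in per cent of the stretch, is a second measure.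

How high is the transition state? The calculation gives a barrier that comes to 26.1 kcal/mol in electronic energy above the complex of the two partners at ωB97M-V/def2-TZVP//B3LYP-D3(BJ)/def2-SVP in the gas phase. For the same transition state the calculation arrives at a barrier that comes to 19.4 kcal/mol in electronic energy above the complex of the two partners at B3LYP-D3(BJ)/def2-SVP in the gas phase. The blind forecast of 15.0 kcal/mol for the barrier in electronic energy above the complex of the two partners at B3LYP-D3(BJ)/def2-SVP in the gas phase came out 4.4 kcal/mol too low.

Do C6-C8 and O5-C1 change together or one after the other? The blind forecast that C6-C8 would change before O5-C1 along the path holds: along the path C6-C8 changes before O5-C1. C6-C8 reaches half of its change at 30% of the stretch of the path in which the bonds change, and O5-C1 reaches half of its change at 74% of that stretch. At the transition state, O5-C1 is less advanced than C6-C8. As for the shape of the path, the blind forecast that the path would run in one stage holds: along the path the bonds change in one stage.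

A further point concerns C6-C8 and O5-C1. Once 99% of the stretch of the path in which the bonds change lies behind, the electronic energy at B3LYP-D3(BJ)/def2-SVP in the gas phase has come to 3.8 kcal/mol below the complex of the two partners; C6-C8 measures 1.56 Å (bond order 0.96), O5-C1 measures 1.58 Å (0.84).

From the point at 99% of that stretch the energy has 16.0 kcal/mol yet to fall to the minimum at the product end of the path. The step as a whole has a reaction energy that comes to -19.8 kcal/mol in electronic energy between the minima at the two ends of the path at B3LYP-D3(BJ)/def2-SVP in the gas phase.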